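Two bonds have to be made in `CC(=O)[C:7]#[N+:8][O-:1].c1ccc([C:9]#[CH:4])nc1>>CC(=O)[c:7]1[n:8][o:1][cH:4][c:9]1-c1ccccn1`: C7-C9 and O1-C4. The step drawn here, read from left to right, is a 1,3-dipolar cycloaddition of a nitrile oxide to an alkyne. The three other bonds that change all remain bonds between the same atoms: N8-O1, C7-N8 and C9-C4. The nitrile oxide `CC(=O)[C:7]#[N+:8][O-:1]` contains the chain C7, N8, O1, with a triple bond between C7 and N8, the formal positive charge on N8 and the formal negative charge on O1. C7 also carries an acetyl group, bonded through its carbonyl carbon. The alkyne `[CH:4]#[C:9]c1ccccn1` has its triple bond between C9 and C4. C4 is the terminal carbon and bears one hydrogen, while C9 is bonded to a pyridine ring at the ring carbon next to the ring nitrogen. As drawn, C7 pairs with C9, the alkyne carbon that holds the pyridine ring, and O1 pairs with C4, the alkyne carbon that holds the hydrogen. At the saddle point the reacting atoms form a ring of five atoms. The product `CC(=O)[c:7]1[n:8][o:1][cH:4][c:9]1-c1ccccn1` contains a new five-membered isoxazole ring made up of C7, N8, O1, C4 and C9, in which N8 and O1 carry no formal charge. C7 bears the acetyl group, C9 bears the pyridine ring and C4 bears the hydrogen. In one alternating-bond drawing of that ring, C7-N8 drops to a double bond and C9-C4 drops to a double bond. N8-O1 is drawn as a single bond on both sides of the arrow. Counted from the separated molecules: electronic energies, gas phase, geometries from B3LYP-D3(BJ)/def2-SVP throughout. The barrier of this step: 8.6 kcal/mol at B3LYP-D3(BJ)/def2-SVP; 11.6 kcal/mol at B3LYP-D3(BJ)/def2-TZVP; the move, +3.0 kcal/mol. In its class, 107 steps computed alike, the same change comes to +2.8 kcal/mol in the median and to between +2.2 kcal/mol and +3.7 kcal/mol in eight of ten: this step lies inside that span. What to allow for on a next step of this class computed alike: 0.9 kcal/mol around the barrier at B3LYP-D3(BJ)/def2-SVP with the class's median added, as in eight of ten or more of these steps. For this step the sum is 11.4 kcal/mol and the barrier at B3LYP-D3(BJ)/def2-TZVP 11.6 kcal/mol: 0.2 kcal/mol apart, within the allowance.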